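Question: in which orientation does `COCN=[N+]=[N-]` add across `C/C=C/OC(F)(F)F` with the lower barrier, and what can be said about the two transition states?

Answer. Start with the groups on the reacting atoms. The azide `COC[N:8]=[N+:7]=[N-:1]` carries the methoxymethyl group on N8, while N1 is the terminal nitrogen and N7 stands between the two. The alkene `C/[CH:6]=[CH:3]/OC(F)(F)F` carries the trifluoromethoxy group on C3 and the methyl group on C6, and these two carbons share the double bond.

Each end of the azide must bond to one alkene carbon, and two bonds form on each path. The trifluoromethoxy-bearing carbon at substituted nitrogen path is `COC[N:8]=[N+:7]=[N-:1].C/[CH:6]=[CH:3]/OC(F)(F)F>>COC[N:8]1[N:7]=[N:1][C@@H:6](C)[C@@H:3]1OC(F)(F)F`: here N8-C3 forms and N1-C6 forms. The trifluoromethoxy-bearing carbon at terminal nitrogen path is `COC[N:8]=[N+:7]=[N-:1].C/[CH:6]=[CH:3]/OC(F)(F)F>>COC[N:8]1[N:7]=[N:1][C@H:3](OC(F)(F)F)[C@H:6]1C`: here N8-C6 forms and N1-C3 forms. In each product N8, N7, N1, C3 and C6 make up a ring of five atoms, and C3-C6 and N7-N8 each drop to a single bond. The trifluoromethoxy group ends up on the ring carbon bonded to N8 in `COC[N:8]1[N:7]=[N:1][C@@H:6](C)[C@@H:3]1OC(F)(F)F` and on the ring carbon bonded to N1 in `COCN1N=N[C@H](OC(F)(F)F)[C@H]1C`.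

From the structures alone the forecaster reasoned that the polarization of both partners would decide the orientation. The forecaster argued that the oxygen on C3 would make C6 the nucleophilic carbon and leave C3 the electron-poor one. The forecaster thought that the fluorines would weaken this donation without reversing it. The methyl group on C6 was thought to add slightly to the nucleophilicity of that carbon, which is probably mistaken, since a methyl group pushes π density towards the far carbon, here C3. N1 was expected to be the electron-poor end of the azide, and N8 was expected to be the more nucleophilic end. The forecaster reasoned that pairing C6 with N1 and C3 with N8 would give the better-aligned charge flow, and that the reverse pairing would be a mismatch lying higher. The forecaster expected that the trifluoromethoxy-bearing carbon at substituted nitrogen path would have the lower barrier. The forecaster judged that the weakened donor would keep the gap moderate.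

Energies come next. Energies are given in electronic energy at ωB97M-V/def2-TZVP//B3LYP-D3(BJ)/def2-SVP in the gas phase and a barrier is counted from the separated molecules, unless something else is named. The blind forecast that the trifluoromethoxy-bearing carbon at substituted nitrogen path would have the lower barrier holds: the barrier in electronic energy above the separated molecules at ωB97M-V/def2-TZVP//B3LYP-D3(BJ)/def2-SVP in the gas phase on the trifluoromethoxy-bearing carbon at substituted nitrogen path, 22.8 kcal/mol, is lower than that on the trifluoromethoxy-bearing carbon at terminal nitrogen path, 24.2 kcal/mol. On the size of the gap, the blind forecast of 2.5 kcal/mol for the gap by which the trifluoromethoxy-bearing carbon at substituted nitrogen path would lie below the other, both barriers taken in electronic energy above the separated molecules at ωB97M-V/def2-TZVP//B3LYP-D3(BJ)/def2-SVP in the gas phase, came out 1.1 kcal/mol too large, which counts as a hit. In the calculation, the barrier in electronic energy above the separated molecules at ωB97M-V/def2-TZVP//B3LYP-D3(BJ)/def2-SVP in the gas phase of the trifluoromethoxy-bearing carbon at terminal nitrogen path lies 1.4 kcal/mol above that of the trifluoromethoxy-bearing carbon at substituted nitrogen path. The trifluoromethoxy-bearing carbon at substituted nitrogen path is favoured over the trifluoromethoxy-bearing carbon at terminal nitrogen path, of the paths computed.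

Now the transition states. At each of them the reacting atoms form a ring of five atoms. By bond order is meant the Wiberg bond order in the IAO basis, by charge the IAO charge, at B3LYP-D3(BJ)/def2-SVP. The transition state is early in both paths. Taking the new bonds one at a time, N8-C3 has made 30% of its change in bond order at the transition state of the trifluoromethoxy-bearing carbon at substituted nitrogen path, and N1-C6 has made 38% of its change in bond order. On the other path, N8-C6 has made 34% of its change in bond order at the transition state of the trifluoromethoxy-bearing carbon at terminal nitrogen path, and N1-C3 has made 36% of its change in bond order. At the transition state of the trifluoromethoxy-bearing carbon at terminal nitrogen path, N1-C3 and N8-C6 are about equally far along.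

The charges at the two alkene carbons are the next thing to read. The calculation shows C3 with a charge of 0.08 e at the transition state of the trifluoromethoxy-bearing carbon at substituted nitrogen path and C6 with a charge of -0.17 e. The other path has C3 with a charge of 0.02 e at the transition state of the trifluoromethoxy-bearing carbon at terminal nitrogen path and C6 with a charge of -0.11 e. At the two nitrogen ends, the two paths are about the same in the charge on N8 and the charge on N1, all at the transition state.

Beyond the transition states lie the two products, and the reaction energy in electronic energy between the separate, relaxed molecules of the two sides at ωB97M-V/def2-TZVP//B3LYP-D3(BJ)/def2-SVP in the gas phase on the trifluoromethoxy-bearing carbon at substituted nitrogen path, -36.6 kcal/mol, is lower than that on the trifluoromethoxy-bearing carbon at terminal nitrogen path, -33.7 kcal/mol. One further pair of barriers remains: the barrier in electronic energy above the separated molecules at B3LYP-D3(BJ)/def2-SVP in the gas phase on the trifluoromethoxy-bearing carbon at substituted nitrogen path, 16.1 kcal/mol, and that on the trifluoromethoxy-bearing carbon at terminal nitrogen path, 16.4 kcal/mol, are about the same.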